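`O[CH:7]1[O:6][C:3]1(O)[OH:4]`

Which of the bonds C7-O4, C7-O6, C3-O4 and C3-O6 have to be made, which have to be broken, and how high is the barrier in `O[CH:7]1[O:6][C:3]1(O)[OH:4]>>O[CH:7]([OH:4])[C:3](O)=[O:6]`?

In this step, as in every member of its class, a carbon-oxygen bond forms, two carbon-oxygen bonds break and a carbon-oxygen single bond becomes a double bond; the members are steps that start from one molecule, all from two public data sets and recomputed here. The sorting looks at the changing bonds and at which of them share an atom, at nothing beyond in the molecule; the members hold up to 10 non-hydrogen atoms.

Look at the drawing with those four bonds in mind. The reactant is a three-membered ring of C3, C7 and O6, and it holds six non-hydrogen atoms, two carbons and four oxygens. O6 is the ring oxygen, bonded to both carbons, and C3 is bonded directly to C7. C7 bears one hydrogen and one hydroxyl group. C3 bears no hydrogen: it carries two hydroxyl groups, and O4 is the oxygen of one of them.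

Now take the labelled oxygens in turn. O4 changes its carbon: C3-O4 breaks and C7-O4 forms. O6 is the other oxygen in play: C7-O6 breaks, which opens the three-membered ring, and C3-O6 rises to a double bond. C7-O4 is the one new single bond of the product, where C7 now bears two hydroxyl groups and its hydrogen, and C3 now bears the double-bonded O6 and one hydroxyl group. At the saddle point the reacting atoms C3, O4, C7 and O6 form a ring of four atoms.

In this class one molecule passes through the saddle point; level, geometries and harmonic frequencies: B3LYP-D3(BJ)/def2-SVP; an ideal gas, 298.15 K, 1 atm; barriers count from the minimum at the reactant end of the path. To reach a free energy of activation the electronic barrier is corrected for zero-point energy, for thermal enthalpy and, through minus the temperature times its change, for entropy. This step's barrier is 37.7 kcal/mol in electronic energy and 36.4 kcal/mol in free energy: a correction of -1.3 kcal/mol. 110 steps counted for the class: a median correction of -2.1 kcal/mol, four in five between -3.4 kcal/mol and -0.9 kcal/mol; this step's correction lies inside that range. To estimate a further step of this class, take 2.1 kcal/mol off its electronic barrier and expect to be within 1.3 kcal/mol, as for at least four in five counted steps. The rule's answer for this step is 35.6 kcal/mol, the calculated barrier 36.4 kcal/mol; they part by 0.8 kcal/mol: inside the margin.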